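`C[C@@H:1]([O:9]O)[C@H:3](N)[C:6](=O)O`

C1 carries a methyl group, a hydrogen and a hydroperoxy group, whose inner oxygen O9 is the atom bonded to C1. Its direct neighbour C3 carries a hydrogen and an amino group. C3 also holds the carboxyl group through its carbon C6, so O9 and C6 sit on adjacent backbone carbons. Both C1 and C3 are stereocentres as drawn. The reaction as drawn is `C[C@@H:1]([O:9]O)[C@H:3](N)[C:6](=O)O>>C/[CH:1]=[CH:3]\N.O=[C:6](O)[O:9]O`. Two molecules stand on the right. One holds C1 and C3, joined by a double bond, with the methyl and amino groups still in place. The other holds C6 with its carbonyl oxygen and its hydroxyl group, now bonded to O9 and the terminal hydroxyl oxygen. Four bonds change. C6-O9 forms. C3-C6 breaks and C1-O9 breaks, while C1-C3 rises to a double bond. The reacting atoms C1, C3, C6 and O9 form a ring of four atoms at the transition state.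

The forecaster reasoned that this ring would give poor overlap for the oxygen transfer. It reasoned that no base would be there to help. The amino group on C3 should be poorly placed to assist the carbon-carbon cleavage. The forecaster concluded that all this would push the barrier up.

The forecaster expected O9 to begin the reaction by attacking the carbonyl carbon C6. Peroxide oxygens should be decent nucleophiles and the carboxyl carbon should be electrophilic. The C6-O9 distance should then shorten ahead of the other changes, and a tetrahedral-like arrangement should appear at C6. The forecaster expected C1-O9 to lengthen only once that new bond was substantially formed. C3-C6 would give way at that stage, and the developing alkene would take up the electron density. The forecaster concluded that one saddle would separate a phase of bond making from a phase of bond breaking. The path would thus run in two stages. The forecaster expected the breaking bonds to be still largely intact at the saddle. It reasoned that the new bond would already be ahead of them there. The forecaster judged that the transition state would be central.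

Turning to the calculation, the level is B3LYP-D3(BJ)/def2-SVP in the gas phase and the energies are given in electronic energy, unless something else is named; a barrier is counted from the minimum at the reactant end of the path. The charges are IAO charges and the bond orders are of Wiberg's kind, in the IAO basis. The molecule is read at O9, at its contacts to C6 and C1, and at the link between C3 and C6. At 26% of the stretch of the path in which the bonds change the electronic energy at B3LYP-D3(BJ)/def2-SVP in the gas phase is 36.6 kcal/mol above the minimum at the reactant end of the path, with C6-O9 at 1.92 Å (bond order 0.25), C3-C6 at 1.55 Å (0.88), C1-O9 at 1.81 Å (0.70). Next in view is the top of the climb. Where does the transition state lie? The transition state lies at 62% of the stretch of the path in which the bonds change. At 62% of the stretch of the path in which the bonds change the electronic energy at B3LYP-D3(BJ)/def2-SVP in the gas phase is 61.6 kcal/mol above the minimum at the reactant end of the path, with C6-O9 at 1.58 Å (bond order 0.66), C3-C6 at 1.75 Å (0.59), C1-O9 at 2.22 Å (0.20). The forecast that the breaking bonds would be largely intact at the saddle, with the new bond ahead of them, does not hold for C1-O9, which is already mostly broken. The point at 62% of that stretch is not the path's end: its energy stands 51.1 kcal/mol above the minimum at the product end of the path. The path carries a 10.5 kcal/mol reaction energy in electronic energy between the minima at the two ends of the path at B3LYP-D3(BJ)/def2-SVP in the gas phase.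

How high is the barrier? The step has a barrier in electronic energy above the minimum at the reactant end of the path at B3LYP-D3(BJ)/def2-SVP in the gas phase that comes to 61.6 kcal/mol. It also has a barrier in electronic energy above the minimum at the reactant end of the path at ωB97M-V/def2-TZVP//B3LYP-D3(BJ)/def2-SVP in the gas phase that comes to 63.9 kcal/mol. For the height, the blind forecast of 42.0 kcal/mol for the barrier in electronic energy above the minimum at the reactant end of the path at B3LYP-D3(BJ)/def2-SVP in the gas phase was 19.6 kcal/mol too low.

Do the bonds change together or one after the other? Along the path C6-O9 changes before C3-C6, and along the path C3-C6 lags behind C1-O9. The midpoints of the three changes come next. C1-O9 is half changed at 46% of the stretch of the path in which the bonds change; C6-O9 is half changed at 51% of that stretch; C3-C6 is half changed at 69% of that stretch. The blind forecast that C6-O9 would change before C1-O9 along the path has the numbers leaning against it: they put C1-O9 ahead, though not by enough on every measure for a firm call. The forecast that the path would run in two stages does not hold: along the path the bonds change in one stage. As for the place of the saddle point, the forecast that the transition state would be central holds: judged by how far the bond changes have come, the transition state is central.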